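Read the left side of `[C-:3]#[O+:4].N[NH:5][CH:8]=[CH2:2]>>N/[N:5]=[CH:8]\[CH2:2][CH:3]=[O:4]`. One partner is carbon monoxide: C3 carries the formal negative charge and O4 the formal positive charge, joined by a triple bond. In the other partner, N5 carries three things: H5, an amino group, and C8. C8 bears one hydrogen and stands in a double bond to C2, a terminal methylene carbon. The hydrogen H5 therefore sits on the nitrogen next to the double bond, and C2 lies two bonds away from N5.

The right side shows where each atom has gone. C3 now carries the former H5 and O4 and is joined to C2, which makes it an aldehyde carbon. C2 has become a methylene group between C8 and C3. N5 has kept its amino group and lost H5. Two bonds form, C3-H5 and C2-C3, and one breaks, N5-H5. C8-N5 rises to a double bond, C2-C8 drops to a single bond, and C3-O4 goes from a triple to a double bond.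

The drawing leaves three things open: how high the path climbs, where on it the transition state lies, and in what sequence these bonds change.

What follows is electronic energy at B3LYP-D3(BJ)/def2-SVP in the gas phase wherever nothing else is named, with each barrier counted from the complex of the two partners. Charges are IAO charges and bond orders are Wiberg bond orders in the IAO basis. The atom to look at is H5, which N5 holds on the left and C3 holds on the right. At 24% of the stretch of the path in which the bonds change the electronic energy at B3LYP-D3(BJ)/def2-SVP in the gas phase is 31.3 kcal/mol above the complex of the two partners, with C3-H5 at 1.59 Å (bond order 0.24), C2-C3 at 2.47 Å (0.15), N5-H5 at 1.17 Å (0.63).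

How high does the path climb? The calculation gives a barrier in electronic energy above the complex of the two partners at B3LYP-D3(BJ)/def2-SVP in the gas phase that comes to 39.6 kcal/mol. Beside it stands a barrier in electronic energy above the complex of the two partners at ωB97M-V/def2-TZVP//B3LYP-D3(BJ)/def2-SVP in the gas phase that comes to 49.0 kcal/mol.

Where does the transition state lie? The transition state lies at 34% of the stretch of the path in which the bonds change, and judged by how far the bond changes have come, the transition state is central.

Which of the two bonds at C3 has come further there? At the transition state, C2-C3 is less advanced than C3-H5. And how do the two bonds to H5 stand to each other at that point? At the transition state, N5-H5 and C3-H5 are about equally far along.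

Do the bonds change together or one after the other? Along the path C2-C3 lags behind C3-H5, and along the path N5-H5 changes before C2-C3. Along the path the bonds change in one stage.

At what point does each of the three bonds reach the middle of its change? N5-H5 reaches half of its change at 29% of the stretch of the path in which the bonds change; C3-H5 reaches half of its change at 30% of that stretch; C2-C3 reaches half of its change at 53% of that stretch.

The bond to look at now is C2-C3, the new link from the methylene carbon to the carbon of carbon monoxide. At 98% of the stretch of the path in which the bonds change the electronic energy at B3LYP-D3(BJ)/def2-SVP in the gas phase is 9.0 kcal/mol above the complex of the two partners, with C3-H5 at 1.12 Å (bond order 0.89), C2-C3 at 1.76 Å (0.83), N5-H5 at 2.13 Å (0.01).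

The point at 98% of that stretch is not the path's end: its energy stands 21.1 kcal/mol above the minimum at the product end of the path. The reaction comes out with a -12.1 kcal/mol reaction energy in electronic energy between the minima at the two ends of the path at B3LYP-D3(BJ)/def2-SVP in the gas phase.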